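`C[C:1](C(F)(F)F)=[CH2:8].FC(F)(F)[C:7](=[O:10])[O:2][OH:9]`

On C1 of the alkene `C[C:1](C(F)(F)F)=[CH2:8]` sit a methyl group and a trifluoromethyl group, and the other end of the double bond, C8, is a plain methylene end with two hydrogens. One alkene carbon therefore carries two carbon groups and no hydrogen, and the other carries hydrogens alone. The oxidant is the peracid `FC(F)(F)[C:7](=[O:10])[O:2][OH:9]`. Its trifluoromethyl group stands on C7, and C7 also holds the carbonyl oxygen O10 and the single-bonded O2. O2 is tied by a single bond to O9, and O9 bears H9. Reading along the chain gives O10, C7, O2, O9, H9, with a carbonyl at one end and a hydrogen at the other.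

The whole change as drawn is `C[C:1](C(F)(F)F)=[CH2:8].FC(F)(F)[C:7](=[O:10])[O:2][OH:9]>>C[C@:1]1(C(F)(F)F)[CH2:8][O:9]1.FC(F)(F)[C:7]([OH:10])=[O:2]`.

Now put the two sides next to each other and do the bookkeeping. The product `C[C@:1]1(C(F)(F)F)[CH2:8][O:9]1` is an epoxide, a three-membered ring of two carbons and one oxygen, with the methyl and trifluoromethyl groups both on one ring carbon. The ring oxygen is O9, taken from the peracid. So C8-O9 forms, C1-O9 forms, and C8-C1 drops to a single bond. On the peracid side, O9-O2 breaks. H9 cannot stay with O9, which ends up in the ring: O9-H9 breaks and H9-O10 forms, and the hydrogen lands on the old carbonyl oxygen. At C7 the two oxygens swap roles, as C7-O10 drops to a single bond and O2-C7 rises to a double bond. What remains of the peracid is `O=C(O)C(F)(F)F`, trifluoroacetic acid. Neither trifluoromethyl group is touched, and the methyl group on C1 stays as it is.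

All of this belongs to one step, with one saddle point between the starting pair and the two products. How high is that saddle point?

Energies are electronic, at B3LYP-D3(BJ)/def2-SVP; the barrier is counted from the complex of the two partners; each number in a solvent rests on single points at the gas-phase geometries and is set against the gas phase; 0.5 kcal/mol or less counts as about the same. For this oxygen transfer the calculation arrives at a barrier of 18.3 kcal/mol in the gas phase. Acetonitrile lowers the barrier by 4.1 kcal/mol in the conductor-like model and lowers it by 3.8 kcal/mol in SMD. Toluene lowers the barrier by 2.1 kcal/mol in the conductor-like model and lowers it by 1.6 kcal/mol in SMD. Of the two solvents in the conductor-like model, acetonitrile gives the lower barrier, by 2.0 kcal/mol. By charge is meant the IAO charge. The named atoms are C1 and C8 of the alkene and C7, O10, O2, O9 and H9 of the peracid, and at them C8-O9, C1-O9 and H9-O10 form, O9-H9 and O9-O2 break, O2-C7 rises to a double bond, and C8-C1 and C7-O10 drop to single bonds. The named atoms bear 0.25 e more charge, whatever its sign, at the transition state than at the reactant end of the path. In every 100 steps computed alike whose named atoms bear over 0.10 e more charge, signs aside, at the transition state, acetonitrile in the conductor-like model lowers the barrier in 62, raises it in 17 and leaves it about the same in 21: this step belongs to the 62 with the lower barrier; in SMD acetonitrile lowers this step's barrier.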